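What barrier, what lengths of the two changing bonds and what kind of transition state belong to the step `COCc1ccc[n:9]c1.C[CH2:8][Br:7]>>COCc1ccc[n+:9]([CH2:8]C)c1.[Br-:7]`?

The forecaster reasoned that a neutral pair gives way to charged products here, so the polar medium should favour the product side and the transition state. As drawn, from left to right, this step is a Menshutkin-type alkylation of an azine at nitrogen by an alkyl halide. Partner A is `COCc1ccc[n:9]c1`, which bears N9, and partner B is `C[CH2:8][Br:7]`, which bears Br7 and C8. In partner A the methoxymethyl group stands on the ring carbon meta to N9. The forecaster reasoned that this group should be close to neutral electronically. It thought that N9 should be about as good an attacker as the nitrogen of an unsubstituted ring. It expected the meta position to leave the approach to N9 open. In partner B, C8 is a primary carbon joined to one methyl group and to Br7. The forecaster judged that this methyl group should get in the way a little. It expected bromide to be a good leaving group. The forecaster inferred a figure for the barrier from these points.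

Next come the distances. The forecaster expected C8-Br7 to be stretched considerably at the transition state. It expected N9-C8 to be still long compared with the bond in the product. It guessed one distance for each of the two bonds. The forecaster reasoned that a neutral attacker forming charged products should carry the carbon a good way toward a planar arrangement. It concluded that the transition state should be central.

For the calculated answer, the level is B3LYP-D3(BJ)/ma-def2-SVP (with p functions on hydrogen) in a conductor-like polarizable continuum model of acetonitrile and the energies are given in electronic energy, unless something else is named; a barrier is counted from the separated molecules; the geometries were optimised in that medium too. The frontier orbitals of the two molecules come before any bond. Partner A has the HOMO of partner A at -7.3 eV and the LUMO of partner A at -1.3 eV. Partner B has the HOMO of partner B at -7.8 eV and the LUMO of partner B at -0.6 eV. Across the two partners, the calculation finds a gap of 6.7 eV from the HOMO of partner A to the LUMO of partner B and a gap of 6.5 eV from the HOMO of partner B to the LUMO of partner A.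

Now the energies of the step. Overall, the calculation gives a reaction energy of -24.3 kcal/mol in electronic energy between the separate, relaxed molecules of the two sides at B3LYP-D3(BJ)/ma-def2-SVP (with p functions on hydrogen) in a conductor-like polarizable continuum model of acetonitrile. The path runs in one stage. The step has to pass a barrier of 11.3 kcal/mol in electronic energy above the separated molecules at B3LYP-D3(BJ)/ma-def2-SVP (with p functions on hydrogen) in a conductor-like polarizable continuum model of acetonitrile. The blind forecast of 22.0 kcal/mol for the barrier in electronic energy above the separated molecules at B3LYP-D3(BJ)/ma-def2-SVP (with p functions on hydrogen) in a conductor-like polarizable continuum model of acetonitrile came out 10.7 kcal/mol too high.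

The geometry of the saddle point comes next. C8-Br7 breaks in this step. Its starting value is a C8-Br7 distance of 2.00 Å at the reactant end of the path. The optimised structure has a C8-Br7 distance of 2.49 Å at the transition state. The forecast of 2.50 Å for C8-Br7 came out 0.01 Å too long, which counts as a hit. N9-C8 forms in this step. The path ends on an N9-C8 distance of 1.49 Å at the product end of the path. Going back to the saddle point, the geometry has an N9-C8 distance of 2.24 Å at the transition state. The forecast of 2.10 Å for N9-C8 came out 0.14 Å too short, which counts as a hit. The same structure also holds an angle N9-C8-Br7 of 161° at the transition state.

How far has charge shifted by this point? Charges are IAO charges and bond orders are Wiberg bond orders in the IAO basis. For Br7, the calculation has a charge of -0.16 e on Br7 at the reactant end of the path and a charge of -0.63 e on Br7 at the transition state. For N9, the two values are a charge of -0.32 e on N9 at the reactant end of the path and a charge of -0.20 e on N9 at the transition state. For C8, they are a charge of -0.23 e on C8 at the reactant end of the path and a charge of -0.07 e on C8 at the transition state. Between the partners, partner A has given up 0.22 e of charge at the transition state, and partner B has taken up 0.22 e of charge at the transition state.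

The last question is how far the two bonds have come. At the saddle point the structure has an N9-C8 bond order of 0.28 at the transition state and a C8-Br7 bond order of 0.48. N9-C8 has made 30% of its change in bond order, and C8-Br7 has made 50% of its change in bond order. On average the two forming and breaking bonds stand at 40% of their change in bond order, with a synchronicity of 0.75 at the transition state. Turning to the type of saddle point, the blind forecast that the transition state would be central does not hold: the saddle point is early.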